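`C[C:2](O)([C-:7]=[NH2+:4])/[C:3](O)=C\N`

The bond to make is C3-C7 and the bond to break is C3-C2, in `C[C:2](O)([C-:7]=[NH2+:4])/[C:3](O)=C\N>>C/[C:2](O)=[C:7](\[C:3](O)=C/N)[NH2:4]`.

In this step, as in every member of its class, a carbon-carbon bond forms, a carbon-carbon bond breaks, a carbon-carbon single bond becomes a double bond and a carbon-nitrogen double bond becomes a single bond; the members are steps that start from one molecule, all from a public data set and recomputed here. For the class it counts which bonds change and which of them share an atom, nothing else in the molecule; no member has more than 10 non-hydrogen atoms.

The reactant is an open chain, neutral overall but drawn with two formal charges: minus on C7 and plus on N4. C7 is bonded to just two atoms, C2 and N4, and carries no hydrogen. N4 bears two hydrogens and is double-bonded to C7. C2 has four neighbours: a methyl group, a hydroxyl group, C7 and C3. C3 carries a hydroxyl group of its own and a carbon-carbon double bond, and the other end of that double bond bears an amino group. The group headed by C3 shifts from C2 across to C7. At the saddle point C2, C3 and C7 form a three-membered ring, with N4 outside it. C7-N4 drops to a single bond and C7-C2 rises to a double bond. The product is an uncharged diene: C7 now bears C3 and N4 as an amino group, and C2 now bears only the methyl group and the hydroxyl group beside its double bond to C7.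

The geometries come from B3LYP-D3(BJ)/def2-SVP; the barriers, electronic energies in the gas phase, count from the minimum at the reactant end of the path. From M06-2X/def2-TZVP to ωB97M-V/def2-TZVP this step's barrier goes from 23.3 kcal/mol to 25.7 kcal/mol: by +2.4 kcal/mol. The 137 steps of its class computed alike show +2.1 kcal/mol in the median for that change, eight of ten between +1.2 kcal/mol and +2.8 kcal/mol: this step lies inside that span. The barrier at ωB97M-V/def2-TZVP of a next step computed alike is estimated by its barrier at M06-2X/def2-TZVP with the class's median added, give or take 0.9 kcal/mol: in the class itself that held for eight of ten or more of the steps. If nothing is added, this step's barrier at M06-2X/def2-TZVP is 2.4 kcal/mol off the one at ωB97M-V/def2-TZVP; the class's median added gives a sum of 25.4 kcal/mol, 0.3 kcal/mol away: within the allowance. This step is itself among the 137 steps counted.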